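The dipole `[N-:6]=[N+:1]=[O:5]` is a chain of three atoms: terminal nitrogen N6, central nitrogen N1 and terminal oxygen O5. The alkene `[CH2:8]=[CH:7]C(=O)OCC#N` carries an ester group on C7, and the ester oxygen bears a methylene group with a cyano group at its end. C8 is an unsubstituted methylene end.

Which bonds must be made? O5-C8 forms and N6-C7 forms, and a ring closes, giving `N#CCOC(=O)[C@H:7]1[CH2:8][O:5][N:1]=[N:6]1`. The ester group stays on C7, next to N6.

How hard should this be? The forecaster reasoned that the linear dipole would have to bend a good deal to reach the ring geometry. It reasoned that the dipole's frontier orbitals would pair poorly with this alkene. The ester group and the cyanomethyl group were expected to help only a little. A barrier toward the top of the range for such cycloadditions was expected. For the reaction energy, the forecaster argued that two new sigma bonds would be paid for with two pi bonds. The forecaster thought that the oxygen-nitrogen single bond and the azo linkage of the ring would be weak, so it expected a limited release of energy.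

Before any energy, the convention: what follows is electronic energy at ωB97M-V/def2-TZVP on geometries from B3LYP-D3(BJ)/def2-SVP in the gas phase wherever nothing else is named, with each barrier counted from the separated molecules.

How high is the saddle point, whose reacting atoms form a ring of five, with the ester carbonyl group s-cis to the reacting C7-C8 double bond? The calculation finds a barrier of 27.6 kcal/mol in electronic energy above the separated molecules at ωB97M-V/def2-TZVP//B3LYP-D3(BJ)/def2-SVP in the gas phase. The blind forecast of 27.0 kcal/mol for the barrier in electronic energy above the separated molecules at ωB97M-V/def2-TZVP//B3LYP-D3(BJ)/def2-SVP in the gas phase came out 0.6 kcal/mol too low, which counts as a hit. On the energy of the whole step, the blind forecast of -18.0 kcal/mol for the reaction energy in electronic energy between the separate, relaxed molecules of the two sides at ωB97M-V/def2-TZVP//B3LYP-D3(BJ)/def2-SVP in the gas phase came out 11.3 kcal/mol too low.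

What does the kind of energy change? With vibrations included, going from electronic energy to electronic energy with zero-point energy at B3LYP-D3(BJ)/def2-SVP in the gas phase raises the barrier, counted from the separated molecules, by 1.1 kcal/mol. Next, going from electronic energy to enthalpy at B3LYP-D3(BJ)/def2-SVP in the gas phase moves the barrier, counted from the separated molecules, by 0.2 kcal/mol, which counts as about the same. For the free energy, going from electronic energy to free energy (harmonic, 1 atm) at B3LYP-D3(BJ)/def2-SVP in the gas phase raises the barrier, counted from the separated molecules, by 12.0 kcal/mol.

What of soft vibrations? In the treatment after Grimme, each vibration's entropy lies between that of a harmonic oscillator and that of a free rotor, closer to the rotor the softer the vibration, while zero-point energy and enthalpy stay harmonic. Treated this way, going from electronic energy to free energy (low modes after Grimme, 1 atm) at B3LYP-D3(BJ)/def2-SVP in the gas phase raises the barrier, counted from the separated molecules, by 12.4 kcal/mol.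

What does the standard state do? The harmonic result then is a barrier of 37.7 kcal/mol in free energy (harmonic, 1 M) above the separated molecules at ωB97M-V/def2-TZVP//B3LYP-D3(BJ)/def2-SVP in the gas phase.

What do other levels give? Side by side, on the geometries optimised at B3LYP-D3(BJ)/def2-SVP, the saddle point's and those of the minima on both sides, the barrier in electronic energy above the separated molecules in the gas phase comes to 23.3 kcal/mol at B3LYP-D3(BJ)/def2-SVP, 27.1 kcal/mol at M06-2X/6-311+G(d,p), 25.2 kcal/mol at PBE0-D3(BJ)/def2-TZVP and 27.6 kcal/mol at ωB97M-V/def2-TZVP.

And a surrounding medium? For acetonitrile, going from the gas phase to the SMD (solvation model based on density) continuum model of acetonitrile at B3LYP-D3(BJ)/def2-SVP, in electronic energy, lowers the barrier, counted from the separated molecules, by 1.1 kcal/mol. For toluene, going from the gas phase to the SMD (solvation model based on density) continuum model of toluene at B3LYP-D3(BJ)/def2-SVP, in electronic energy, moves the barrier, counted from the separated molecules, by 0.7 kcal/mol, which counts as about the same.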